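I start from the bonds in `FC(F)(F)O/[C:1](=[CH:4]\COC[CH:8]=[CH2:5])[CH:9]=[CH2:2]>>FC(F)(F)O[C:1]1=[CH:9][CH2:2][CH2:5][C@H:8]2COC[C@@H:4]21`. Two bonds have to form: C4-C8 and C2-C5. No bond breaks. C4-C1 drops to a single bond. C9-C2 drops to a single bond. C8-C5 drops to a single bond. C1-C9 rises to a double bond. The ether tether joins C4 to C8 through its two methylene groups and its oxygen. The trifluoromethoxy group stays on C1. The product carries a six-membered carbocycle fused to a five-membered ring that holds the oxygen. The ring fusion at the saddle point is trans.

The step drawn here, read from left to right, is an intramolecular Diels-Alder reaction.

Now, what number do I call the barrier? Which kind of energy do I take? How far does each choice move the number?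

I fix my frame. The setting, unless another is named: electronic energy, ωB97M-V/def2-TZVP//B3LYP-D3(BJ)/def2-SVP, the gas phase, with a barrier measured from the reactant at its lowest located minimum.

I take the bare electronic energy as my base. For this saddle point the calculation gives a barrier of 26.8 kcal/mol above the reactant at its lowest located minimum, in electronic energy at ωB97M-V/def2-TZVP//B3LYP-D3(BJ)/def2-SVP in the gas phase. I bring in the zero-point energy and land on a barrier of 27.7 kcal/mol above the reactant at its lowest located minimum, in electronic energy with zero-point energy at ωB97M-V/def2-TZVP//B3LYP-D3(BJ)/def2-SVP in the gas phase. I move on to enthalpy and write down a barrier of 26.4 kcal/mol above the reactant at its lowest located minimum, in enthalpy at ωB97M-V/def2-TZVP//B3LYP-D3(BJ)/def2-SVP in the gas phase.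

The free energy of activation is the difference in Gibbs free energy between the transition state and the reactant, and it is the quantity that enters the rate constant.

The harmonic treatment comes to a barrier of 30.6 kcal/mol above the reactant at its lowest located minimum, in free energy (harmonic, 1 atm) at ωB97M-V/def2-TZVP//B3LYP-D3(BJ)/def2-SVP in the gas phase. I change the standard state and note a barrier of 30.6 kcal/mol above the reactant at its lowest located minimum, in free energy (harmonic, 1 M) at ωB97M-V/def2-TZVP//B3LYP-D3(BJ)/def2-SVP in the gas phase. I switch the treatment of the low modes and note a barrier of 29.6 kcal/mol above the reactant at its lowest located minimum, in free energy (low modes after Grimme, 1 atm) at ωB97M-V/def2-TZVP//B3LYP-D3(BJ)/def2-SVP in the gas phase. I change the standard state once more and arrive at a barrier of 29.6 kcal/mol above the reactant at its lowest located minimum, in free energy (low modes after Grimme, 1 M) at ωB97M-V/def2-TZVP//B3LYP-D3(BJ)/def2-SVP in the gas phase.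

Next I hold the geometries still and vary the level. One set of structures, the saddle point and the minima on both sides as optimised at B3LYP-D3(BJ)/def2-SVP, gives a barrier in electronic energy above the reactant at its lowest located minimum in the gas phase of 21.0 kcal/mol at B3LYP-D3(BJ)/def2-SVP, 24.1 kcal/mol at M06-2X/6-31G(d), 24.6 kcal/mol at ωB97X-D/def2-SVP and 26.8 kcal/mol at ωB97M-V/def2-TZVP. I compare each level with the one that made the geometries. For the first comparison, from B3LYP-D3(BJ)/def2-SVP to M06-2X/6-31G(d)//B3LYP-D3(BJ)/def2-SVP the barrier, counted from the reactant at its lowest located minimum, rises by 3.1 kcal/mol; both barriers are in electronic energy in the gas phase. For the second, from B3LYP-D3(BJ)/def2-SVP to ωB97X-D/def2-SVP//B3LYP-D3(BJ)/def2-SVP the barrier, counted from the reactant at its lowest located minimum, rises by 3.6 kcal/mol; both barriers are in electronic energy in the gas phase.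

The continuum media come last. I take one medium with its two models: at B3LYP-D3(BJ)/def2-SVP, in electronic energy, a conductor-like polarizable continuum model of acetonitrile in place of the gas phase moves the barrier, counted from the reactant at its lowest located minimum, by 0.1 kcal/mol: the two values count as about the same, and at B3LYP-D3(BJ)/def2-SVP, in electronic energy, the SMD (solvation model based on density) continuum model of acetonitrile in place of the gas phase moves the barrier, counted from the reactant at its lowest located minimum, by 0.3 kcal/mol: the two values count as about the same. I take the other medium the same way: at B3LYP-D3(BJ)/def2-SVP, in electronic energy, a conductor-like polarizable continuum model of toluene in place of the gas phase moves the barrier, counted from the reactant at its lowest located minimum, by 0.0 kcal/mol: the two values count as about the same, and at B3LYP-D3(BJ)/def2-SVP, in electronic energy, the SMD (solvation model based on density) continuum model of toluene in place of the gas phase moves the barrier, counted from the reactant at its lowest located minimum, by 0.0 kcal/mol: the two values count as about the same.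

Where does the step lead? The step carries a reaction energy that comes to -37.4 kcal/mol between the minima at the two ends of the path, in electronic energy at B3LYP-D3(BJ)/def2-SVP in the gas phase. It also carries a reaction energy that comes to -40.6 kcal/mol between the minima at the two ends of the path, in electronic energy at ωB97M-V/def2-TZVP//B3LYP-D3(BJ)/def2-SVP in the gas phase.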